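A: Faced with `COC(=O)[C@]1(OC(C)=O)C[C@:9]2(C)[N:8]=[CH:3][C@H:7]1[N:6]=[N:2]2>>COC(=O)[C@]1(OC(C)=O)C[C:9](C)=[N:8][CH:3]=[CH:7]1.[N:6]#[N:2]`, the forecaster thought of dinitrogen as an exceptionally stable fragment to lose.

B: What kind of step are we looking at?

A: The step drawn here, read from left to right, is a retro-Diels-Alder loss of dinitrogen from the bicyclic adduct of an azine and an alkene.

B: Walk me through the atoms. What is bonded to what in the reactant `COC(=O)[C@]1(OC(C)=O)C[C@]2(C)N=C[C@H]1N=N2`?

A: N2 and N6 form the azo bridge, with N2 on C9 and N6 on C7. C9 bears a methyl group and is bonded to N8 and to a methylene carbon. N8 is double-bonded to C3, and C3 is bonded to C7. C7 bears one hydrogen and is bonded to the quaternary carbon that carries the ester and acetoxy groups. That quaternary carbon is also bonded to the methylene carbon.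

B: And what has to change to reach the products, `COC(=O)[C@@]1(OC(C)=O)C=CN=C(C)C1` and `N#N`?

A: Two bonds break, C9-N2 and N6-C7. C9-N8 rises to a double bond, C3-N8 drops to a single bond and C7-C3 rises to a double bond. N2-N6 ends as the triple bond of dinitrogen, which leaves the ring.

B: Which of the two breaking bonds was supposed to stretch further?

A: The forecaster assumed that the two bonds would be unequal. The forecaster reasoned that C9 would stabilise developing radical or cationic character through its methyl group and the imine. C9-N2 should therefore be the longer bond at the transition state. The forecaster judged that the ester and acetoxy groups were not conjugated to N6-C7.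

B: Where on the path was the saddle point supposed to lie?

A: The forecaster pictured a transition state roughly midway. Both carbon-nitrogen distances should stand stretched past their reactant values and short of full separation.

B: And the height of the climb?

A: The forecaster argued that the stability of dinitrogen and the conjugation gained in the ring would keep the barrier down. It thought that some cost would remain, since the azo nitrogens would have to reach a linear triple bond and two carbon-nitrogen bonds would have to stretch.

B: Let us go to the calculation, geometry before energy. Where do the two bonds begin?

A: The path opens with a C9-N2 distance of 1.52 Å at the reactant end of the path and an N6-C7 distance of 1.52 Å.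

B: And C9-N2 at the saddle point?

A: The optimised structure has a C9-N2 distance of 1.80 Å at the transition state. The forecast of 2.15 Å for C9-N2 was 0.35 Å too long.

B: The other bond?

A: Here the calculation has an N6-C7 distance of 1.85 Å. The forecast of 2.05 Å for N6-C7 was 0.20 Å too long. C9-N2 at the transition state, 1.80 Å, is shorter than N6-C7, 1.85 Å.

B: Lengths are one measure. Is there another?

A: By bond order is meant the Wiberg bond order in the IAO basis, by charge the IAO charge, at B3LYP-D3(BJ)/def2-SVP. The two breaking bonds appear as C9-N2 with a bond order of 0.58 at the transition state and N6-C7 with a bond order of 0.57.

B: And the bonds that stay?

A: The ring carries C9-N8 with a bond order of 1.24, C7-C3 with a bond order of 1.23 and C3-N8 with a bond order of 1.60. The bridge has N2-N6 with a bond order of 2.33.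

B: How much of the way is that for the two breaking bonds?

A: C9-N2 has covered 37% of the way to its product bond order, and N6-C7 has covered 39% of the way to its product bond order. On average the two breaking bonds stand at 38% of their change in bond order, with a synchronicity of 0.97 at the transition state. The blind forecast that the transition state would be central does not hold: the saddle point is early.

B: Do the two bonds move as a pair along the path?

A: Along the path N6-C7 and C9-N2 change together, and N6-C7 and C9-N2 are about equally far along at the transition state. The path has a single stage.

B: What of the charges on the bridge nitrogens?

A: The bridge opens with -0.11 e on N2 at the reactant end of the path and -0.10 e on N6. Then come -0.08 e on N2 at the transition state and -0.06 e on N6.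

B: That leaves the energy. What is the convention?

A: Unless something else is named, an energy here is an electronic energy at ωB97M-V/def2-TZVP on geometries from B3LYP-D3(BJ)/def2-SVP in the gas phase, and a barrier is counted from the minimum at the reactant end of the path.

B: Where do the products lie?

A: The step has a reaction energy in electronic energy between the minima at the two ends of the path at ωB97M-V/def2-TZVP//B3LYP-D3(BJ)/def2-SVP in the gas phase that comes to -38.5 kcal/mol.

B: And the climb to the saddle point?

A: The calculation gives a barrier in electronic energy above the minimum at the reactant end of the path at ωB97M-V/def2-TZVP//B3LYP-D3(BJ)/def2-SVP in the gas phase that comes to 10.4 kcal/mol. The blind forecast of 27.0 kcal/mol for the barrier in electronic energy above the minimum at the reactant end of the path at ωB97M-V/def2-TZVP//B3LYP-D3(BJ)/def2-SVP in the gas phase was 16.6 kcal/mol too high.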